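State which bonds change in the step `O=[C:3]1[O:9][CH2:8][CH:5]=[CH:1][C@H:7]1C1CCC1>>O=[C:3]=[O:9].C1CC(/[CH:7]=[CH:1]/[CH:5]=[CH2:8])C1` and how high its barrier is.

The reactant `O=[C:3]1[O:9][CH2:8][CH:5]=[CH:1][C@H:7]1C1CCC1` is a cyclic ester with a six-membered ring. Going round the ring, C3 is the carbonyl carbon and carries the exocyclic oxygen. O9 is the ring oxygen, bonded to C3 and to the methylene carbon C8. C8 is bonded to C5, and C5 and C1 share the one carbon-carbon double bond of the ring. C1 is bonded to C7, and the bond from C7 to C3 closes the ring. C7 carries one hydrogen and the cyclobutyl group, so the one substituent on the ring stands on a carbon next to the carbonyl group and also next to the alkene carbon C1. On the other side of the ring oxygen, C8 is a plain methylene group next to the alkene carbon C5.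

The right side of the reaction holds two molecules, carbon dioxide `O=[C:3]=[O:9]` and the diene `[CH2:8]=[CH:5]/[CH:1]=[CH:7]/C1CCC1`. C3, O9 and the exocyclic oxygen make up the carbon dioxide. C7, C1, C5 and C8 make up the four-carbon chain of the diene, and the cyclobutyl group stays on C7. One neutral molecule thus gives two neutral molecules, and the ring has to open at two places.

Those two places can be read off the labels: C7-C3 breaks and C8-O9 breaks. Each of these bonds joins the part that becomes carbon dioxide to the part that becomes the diene. No bond forms between atoms that are unbonded in the reactant. The remaining changes are changes of bond order along bonds already present. In the chain, C7-C1 rises to a double bond, C5-C8 rises to a double bond and C1-C5 drops to a single bond. In the departing fragment, O9-C3 rises to a double bond, which gives the two carbon-oxygen double bonds of carbon dioxide.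

No structure was relaxed in a solvent: each number there rests on single points at the gas-phase geometries and is set against the gas phase; energies are electronic, at B3LYP-D3(BJ)/def2-SVP, the barrier counted from the minimum at the reactant end of the path; 0.5 kcal/mol or less counts as about the same. For this ring opening the calculation finds a barrier of 38.5 kcal/mol in the gas phase. In acetonitrile the conductor-like model lowers the barrier by 1.8 kcal/mol and SMD lowers it by 1.3 kcal/mol. In toluene the conductor-like model lowers the barrier by 0.9 kcal/mol and SMD lowers it by 0.5 kcal/mol: the second counts as about the same as in the gas phase. Acetonitrile leaves the barrier 0.9 kcal/mol below where toluene leaves it, both in the conductor-like model. Charges are IAO charges. The labelled atoms are C3, O9, C8, C5, C1 and C7, the ring atoms of the ester as drawn: C7-C3 and C8-O9 break, C7-C1, C5-C8 and O9-C3 rise to double bonds, and C1-C5 drops to a single bond. At the transition state the labelled atoms bear about as much charge, signs aside, as at the reactant end of the path: within 0.10 e. Of every 100 of the 8,461 steps computed alike whose labelled atoms bear about as much charge, signs aside, at the transition state, within 0.10 e, acetonitrile in the conductor-like model lowers the barrier in 54, leaves it about the same in 33 and raises it in 13: this step is one of the 54 with the lower barrier; in SMD acetonitrile lowers this step's barrier.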